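Read the groups on the reacting atoms off the drawing: `C[C:1](C)=[C:5]=O.O=[C:3]=[CH:2]c1cccs1>>C[C:1]1(C)[C:5](=O)[C@H:2](c2cccs2)[C:3]1=O`. The step drawn here, read from left to right, is a [2+2] cycloaddition of two ketenes to a cyclobutane-1,3-dione. In the ketene `C[C:1](C)=[C:5]=O`, C1 carries two methyl groups and no hydrogen, and it is double-bonded to C5, the central ketene carbon, which holds the oxygen. In the ketene `O=[C:3]=[CH:2]c1cccs1`, C2 carries one hydrogen and a thiophene ring, attached through the ring carbon next to sulfur, and it is double-bonded to C3, the central carbon of this partner, which holds its oxygen. The two molecules join crosswise: the new bond C1-C3 links the methyl-bearing carbon of one ketene to the central carbon of the other, and the new bond C5-C2 links the remaining pair. C1-C5 drops to a single bond, and C2-C3 drops to a single bond. The product holds a four-membered carbon ring with its two carbonyl groups on opposite corners. C1 now bears its methyl groups and two ring bonds to carbonyl carbons, and C2 bears its hydrogen, the thiophene ring and two such ring bonds. On geometries from B3LYP-D3(BJ)/def2-SVP throughout: electronic energies in the gas phase, with barriers from the separated molecules. +3.2 kcal/mol: by so much this step's barrier moves from B3LYP-D3(BJ)/def2-SVP, 5.3 kcal/mol, to B3LYP-D3(BJ)/def2-TZVP, 8.5 kcal/mol. In its class, 50 steps computed alike, the same change comes to +3.1 kcal/mol in the median and to between +1.8 kcal/mol and +4.0 kcal/mol in eight of ten: this step lies inside that span. The rule to carry over to a next step of this class computed alike: barrier at B3LYP-D3(BJ)/def2-SVP plus the class's median gives the barrier at B3LYP-D3(BJ)/def2-TZVP, within 1.3 kcal/mol for eight of ten or more of the steps counted. This step's own barriers, 5.3 kcal/mol at B3LYP-D3(BJ)/def2-SVP and 8.5 kcal/mol at B3LYP-D3(BJ)/def2-TZVP, differ by 3.2 kcal/mol; adding the median gives 8.4 kcal/mol and leaves 0.1 kcal/mol: within the allowance. The 50 steps counted do not include this step.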